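In `CC(=O)[C:4]1=[CH:5][C@H:2](C)[C:1](=O)[O:3][CH2:7]1>>CC(=O)[C:4](/[CH:5]=[CH:2]\C)=[CH2:7].O=[C:1]=[O:3]` the bonds to be broken are C2-C1 and C7-O3, and both lie in the ring of the reactant. The step drawn here, read from left to right, is a retro-hetero-Diels-Alder loss of carbon dioxide from a 3,6-dihydro-2-pyranone to a diene. The reactant is a six-membered cyclic ester that carries an acetyl group and a methyl group. C1 is the ester carbonyl carbon, O3 is the ring oxygen bonded to it, and C2 is its carbon neighbour. C2 bears the methyl group and one hydrogen and is a stereocentre in the reactant alone. C5 bears one hydrogen and is joined by a double bond to C4, which bears the acetyl group. C7 is a methylene carbon linking C4 to O3. The breaking of C2-C1 and C7-O3 frees C1 and O3 as carbon dioxide, in which O3-C1 rises to a double bond. C7, C4, C5 and C2 make up the diene: C2-C5 rises to a double bond, C4-C7 rises to a double bond, and C5-C4 drops to a single bond. The methyl group on C2 and the carbon C4 stand cis across C2-C5 as drawn. Barriers are heights above the reactant at its lowest located minimum; the structures are the gas-phase ones throughout, and a solvent model is laid on them in single-point calculations; barriers are told in electronic energy, at B3LYP-D3(BJ)/def2-SVP. For this step a barrier of 45.1 kcal/mol in a conductor-like polarizable continuum model of acetonitrile stands beside one of 45.3 kcal/mol in the SMD (solvation model based on density) continuum model of acetonitrile, a shift of +0.2 kcal/mol with the change of model. In the class as counted, 493 steps, the shift of the barrier has +0.7 kcal/mol as its median and +0.3 kcal/mol to +1.1 kcal/mol as the span of eight in ten; this step belongs to those counted and lies below that span. As for a further step of this class, add 0.7 kcal/mol to its barrier in the conductor-like model of acetonitrile to estimate the one in the SMD model of acetonitrile, plus or minus 0.4 kcal/mol (so far does the span reach from its median); the margin is as wide as the shift scatters in the class and says nothing of a model's accuracy; with 0.4 kcal/mol of margin on 0.7 kcal/mol, eight cases of ten share the sign of the shift, while its size runs from +0.3 kcal/mol to +1.1 kcal/mol. Taking this step as the case, 45.1 kcal/mol plus 0.7 kcal/mol is 45.8 kcal/mol; the barrier computed in the SMD model of acetonitrile is 45.3 kcal/mol, and that leaves 0.5 kcal/mol, outside the margin; without the 0.7 kcal/mol of the rule the gap is 0.2 kcal/mol, the smaller of the two: here the 0.7 kcal/mol takes the estimate further off.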